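I start with the drawing: `c1cnc(c(-c2ncnc(NC)c2)c1)Nc1[c:5]c(N(C[CH:3]=[CH2:6])C(=O)NCCC(C)(C)C)c(cc1C)F>>c1c(-c2c(nccc2)Nc2c(C)cc(c3N(C[CH:3][CH2:6][c:5]32)C(=O)NCCC(C)(C)C)F)ncnc1NC`. C5 is the radical carbon of the aryl ring. One ring neighbour of C5 carries the nitrogen of the urea group. The allyl group sits on that same nitrogen. The other ring neighbour carries an amino nitrogen bonded to a pyridine ring. C3 and C6 are the alkene carbons, and C6 is the terminal methylene.

I commit to the bonds. C6-C5 forms. C6-C3 falls to a single bond. In the product the radical sits on C3. The step is a closure of a six-membered ring by an aryl radical onto an allyl group.

What would one expect from these structures alone? The forecaster reasoned that trading a pi bond for a strong sigma bond to an aryl carbon would release much energy. It reasoned that the transition state should therefore be early, with a long forming bond. The forecaster expected attack at the unsubstituted terminal carbon to be easy. It thought the closure should cost somewhat more than an intermolecular addition because the tether would have to bend.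

In the calculation I note C6-C3 at 1.32 Å at the path's start. The calculation finds C6-C5 at 2.35 Å at the saddle, beside C6-C3 of length 1.34 Å at the saddle. The guess of 2.31 Å for C6-C5 is 0.04 Å shorter than the calculated value. For the geometry of the new ring, the computation returns C6-C5 measuring 1.51 Å in the path's last minimum and C6-C3 at 1.49 Å at the path's end.

Now I ask how high. Barriers count from the path's first minimum, in gas-phase electronic energy. A neural network potential named OrbMol v2 produced both geometries and energies. I read a 2.5 kcal/mol barrier. The blind guess of 8.0 kcal/mol for the barrier lies 5.5 kcal/mol over the calculated value. Where does the step land? I record a reaction energy of -40.9 kcal/mol between the minima at either end. The barrier is that of one initial conformer. The potential imitates ωB97M-V/def2-TZVPD.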